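`c1cc(C(=O)O)cc(c1)-c1ccc(/C=N/n2c(-c3[c:9]c(ccc3O)OC[CH:8]=[CH2:1])n[nH]c2=S)cc1`

The bonds at stake are C8-C9 and C1-C8, in the reaction `c1cc(C(=O)O)cc(c1)-c1ccc(/C=N/n2c(-c3[c:9]c(ccc3O)OC[CH:8]=[CH2:1])n[nH]c2=S)cc1>>c1(O)c(-c2n(/N=C/c3ccc(cc3)-c3cc(C(O)=O)ccc3)c([nH]n2)=S)[c:9]2[C@@H:8](COc2cc1)[CH2:1]`. C8-C9 forms, between the ring carbon C9 and the inner alkene carbon C8, and no bond is drawn as breaking. C1-C8 falls to a single bond, and in the product C1 is a methylene carbon carrying the unpaired electron. What happens here is a closure of a five-membered ring by an aryl radical at an allyl group.

In the reactant C9 bears no hydrogen. It lies between the ring carbon that carries the allyloxy oxygen and the ring carbon that carries the sulfur-bearing heterocycle. C8 bears one hydrogen and is bonded to the methylene group attached to that oxygen, while C1 is the terminal carbon of the allyl group. The new ring holds C9, C8, the methylene carbon, the oxygen and the neighbouring ring carbon. The hydroxyl group stands on the same benzene ring, on the carbon next to the one that carries the heterocycle.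

How far apart are C8 and C9 at the saddle, and what has become of C1-C8 there? The optimised transition state has C8-C9 of length 2.33 Å in the transition structure, and the product has C8-C9 of length 1.52 Å in the path's last minimum. The terminal bond of the allyl group appears with a C1-C8 length of 1.32 Å in the path's first minimum, C1-C8 measuring 1.34 Å at the saddle point and C1-C8 measuring 1.48 Å at the path's end.

Turning to the energies, the scale is gas-phase electronic energy, from the reactant-side minimum. Both geometries and energies were produced by OrbMol v2 (a neural network potential). What is the barrier, and where does the step finish? The computation gives a barrier of 1.4 kcal/mol. For the whole step it has a reaction energy of -33.2 kcal/mol between the path's two minima. The path was followed from one starting conformer. The potential was trained to match ωB97M-V with def2-TZVPD.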